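`CS[C:4](=[S:2])[O:8][C:9](C)(C)[CH2:6]C1OCCO1>>CS[C:4]([SH:2])=[O:8].C[C:9](C)=[CH:6]C1OCCO1` and `CS[C:4](=[S:2])[O:8][C:9](C)(C)[CH2:6]COC(C)=O>>CS[C:4]([SH:2])=[O:8].CC(=O)OC[CH:6]=[C:9](C)C`.

Taken from left to right as drawn, the one reaction is a Chugaev elimination and so is the other.

The 1,3-dioxolan-2-yl member and the acetoxymethyl member start from the same working end: C4 carries a methylthio group, a double bond to S2 and a single bond to O8, and O8 is bonded to C9, a carbon with two methyl groups that is also joined to C6. C6 is a methylene carbon, and H6 is one of its two hydrogens. That single molecule on the left-hand side gives two molecules on the right-hand side of each member: a small one built on C4, and an alkene built on C6 and C9. The H6-S2 bond forms, and the H6-C6 and C9-O8 bonds break. C6-C9 rises to a double bond, O8-C4 rises to a double bond, and C4-S2 drops to a single bond. The one group that is changed sits directly on C6, an atom whose bonds change, on both sides. In the 1,3-dioxolan-2-yl member it is a five-membered ring with two oxygens, attached through the ring carbon between them. In the acetoxymethyl member it is a methylene carbon carrying the ester oxygen of an acetate. On the right-hand side, C6 bears that group as an alkene carbon.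

Two reaction energies within 1.0 kcal/mol of each other are too close to call; otherwise the more negative one is named as the lower; either member's reaction energy is a difference between the separate, relaxed molecules of the two sides: right-hand side less left-hand side; the reaction energies compared come from the single level B3LYP-D3(BJ)/def2-SVP, for the gas phase; neither kind of energy has structures of its own: structures and harmonic frequencies are those of B3LYP-D3(BJ)/def2-SVP; in the zero-point-corrected energy each molecule's electronic energy is raised by the zero-point energy of its harmonic vibrations.

The reaction energies in electronic energy are 17.7 kcal/mol (the 1,3-dioxolan-2-yl member) and 15.9 kcal/mol (the acetoxymethyl member), so that the acetoxymethyl member lies 1.8 kcal/mol lower.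

Taken in the zero-point-corrected energy, the reaction energy is 12.6 kcal/mol in the 1,3-dioxolan-2-yl member's case and 10.9 kcal/mol in the acetoxymethyl member's; the acetoxymethyl member's reaction energy is the lower of the two, by 1.7 kcal/mol.

On paper, the acetoxymethyl member's reaction forwards and the 1,3-dioxolan-2-yl member's backwards add up to an exchange, whose energy is the acetoxymethyl member's reaction energy less the 1,3-dioxolan-2-yl member's.

The shifts from electronic energy to the zero-point-corrected energy are -5.1 kcal/mol (the 1,3-dioxolan-2-yl member) and -5.0 kcal/mol (the acetoxymethyl member); the difference reads -1.8 kcal/mol in electronic energy and -1.7 kcal/mol in the zero-point-corrected energy and so changes by 0.1 kcal/mol.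

In this class, where 75 pairs of 92 reactions are counted, the median sizes are 5.2 kcal/mol for the shift of a reaction energy and 0.2 kcal/mol for the change of a difference; in eight pairs out of ten the change stays at 0.4 kcal/mol or less; of 61 pairs with a lower member in electronic energy, that member is still the lower in the zero-point-corrected energy in 60, the other one in none, and the call is too close in 1; this pair is part of that count.

If the pair is a new one of this class, carry the difference in electronic energy over unchanged; eight times out of ten the difference in the zero-point-corrected energy lies within 0.4 kcal/mol of that; of the 61 ranked pairs the ranking survives in 60; for a single reaction energy the median shift is 5.2 kcal/mol, two times the difference's 0.2 kcal/mol or more; what is measured is the change of the kind of energy, not the error of the harmonic treatment.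

The rule, applied to this pair, misses by 0.1 kcal/mol, within the 0.4 kcal/mol allowed; and the acetoxymethyl member keeps the lower reaction energy from electronic energy to the zero-point-corrected energy.

How often such an estimate holds was counted on some computed cases of the class; for further cases it may hold less often.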